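`C[C:3](C)([CH:9]=O)[C@@H:5](N)O`

The bonds to be made and broken, C9-H5, C5-H5 and C3-C9, all lie in the reaction as drawn, `C[C:3](C)([CH:9]=O)[C@@H:5](N)O>>C[C:3](C)=[C:5](N)O.O=[CH2:9]`. A class here gathers steps in which the same bonds change; in this step a carbon-hydrogen bond forms, a carbon-carbon bond breaks, a carbon-hydrogen bond breaks and a carbon-carbon single bond becomes a double bond; its fellow members are steps that start from one molecule, from two public data sets, recomputed here. The class takes in which changing bonds share an atom and leaves out all else in a structure; in size the members go up to 10 non-hydrogen atoms.

The reactant, `C[C:3](C)([CH:9]=O)[C@@H:5](N)O`, is one open-chain molecule with eight non-hydrogen atoms. C3 is a quaternary carbon: it bears two methyl groups, the formyl carbon C9 and the carbon C5. C9 carries the carbonyl oxygen and a hydrogen of its own. C5 is a stereocentre, and besides its link to C3 it bears an amino group, a hydroxyl group and the hydrogen H5. H5 passes from C5 to C9, so C5-H5 breaks and C9-H5 forms. In the same step C3-C9 breaks, and C3-C5 rises to a double bond. At the saddle point the reacting atoms C3, C5, H5 and C9 form a ring of four atoms. One molecule gives two: `[CH2:9]=O` is formaldehyde, in which C9 now bears two hydrogens, and `C[C:3](C)=[C:5](N)O` is an alkene in which C3 keeps the two methyl groups and C5 bears the amino and hydroxyl groups on the new double bond.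

Barriers from the minimum at the reactant end of the path, in electronic energy, in the gas phase, on geometries optimised at B3LYP-D3(BJ)/def2-SVP. Between B3LYP/def2-SVP and B3LYP-D3(BJ)/def2-SVP this step's barrier moves by +0.1 kcal/mol: from 56.5 kcal/mol to 56.6 kcal/mol. Of its class 309 steps are computed alike: for them that move has a median of -0.2 kcal/mol, and eight of ten lie between -0.6 kcal/mol and +0.3 kcal/mol: this step lies inside that span. The class's median move is small, -0.2 kcal/mol, so it is the allowance that counts; for a next step computed alike expect the barrier at B3LYP-D3(BJ)/def2-SVP within 0.5 kcal/mol of its barrier at B3LYP/def2-SVP plus the class's median: eight of ten or more of the counted steps lay inside. Taken as it is, this step's barrier at B3LYP/def2-SVP misses the one at B3LYP-D3(BJ)/def2-SVP by 0.1 kcal/mol; the sum with the median, 56.3 kcal/mol, is 0.3 kcal/mol off, within the allowance; on this step the median added makes the miss larger, not smaller. The 309 steps counted include this step.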